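The forecaster could see the two drawn structures, the list of bonds that change, and the method to be used. It could see no number from the calculation: no energy, no distance, no bond order.

The reactant is `C[C:7]1(C)[C@@H:9](C)[C@H:2]1[CH:5]=O`, a three-membered ring made of C2, C7 and C9. C7 carries two methyl groups, C9 carries one, and C2 carries the aldehyde carbon C5. The product is `C[C:7](C)=[CH:2][C@@H:9](C)[CH:5]=O`, an open chain. Setting the two drawings side by side, the ring bond C7-C9 breaks, the bond C2-C5 breaks, and a new bond C9-C5 forms, so the aldehyde group stands on C9 in the product. C7-C2 rises to a double bond. The reacting atoms C2, C5, C7 and C9 make up a ring of four atoms at the saddle point.

The forecaster reasoned that an aldehyde carbon has to be pulled off C2 with nothing much to support the electron shortage that would develop. It thought that the two methyl groups on C7 should help somewhat, since the loosening ring bond would leave partial radical or cationic character on a tertiary carbon. It reasoned that opening the small ring should add a push toward the product. Even so, the forecaster judged a shift of the aldehyde group with the ring opening in the same event to be demanding, and its barrier was guessed on that reasoning. On geometry, the forecaster expected both breaking bonds to be stretched a good deal at the saddle point, since both would have to loosen before C9-C5 could close. With both bonds pictured as partly broken and the alkene incomplete, the transition state was expected to be central.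

Now the calculated saddle point. The calculation gives 1.63 Å for C9-C5 and 2.19 Å for C7-C9 and 1.53 Å for C2-C5 at the transition state. For the two breaking bonds, C2-C5 at the transition state, 1.53 Å, is shorter than C7-C9, 2.19 Å. Lengths are one handle on a bond and bond orders are another; by bond order is meant the Wiberg bond order in the IAO basis, by charge the IAO charge, at B3LYP-D3(BJ)/def2-SVP on the data set's geometries. The calculation gives C9-C5 with a bond order of 0.71 at the transition state and C7-C9 with a bond order of 0.41. The bond that holds the aldehyde group on its old carbon appears as C2-C5 with a bond order of 0.87, and the coming alkene bond as C7-C2 with a bond order of 1.27. On how far each has come: C9-C5 has made 73% of its change in bond order, and C7-C9 has made 58% of its change in bond order. For the old bond to the aldehyde carbon, C2-C5 has made 17% of its change in bond order. Averaged, the three forming and breaking bonds have made 49% of their change in bond order on average, and the calculation gives a synchronicity of 0.67 at the transition state.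

The charges on the four reacting carbons come out as -0.06 e on C9 at the transition state, 0.13 e on C7 and -0.15 e on C2. The aldehyde carbon shows 0.20 e on C5.

The next question is how high this saddle point stands. On the energies, what follows is electronic energy at B3LYP-D3/TZVP in the gas phase wherever nothing else is named, with each barrier counted from the reactant as the data set optimised it on its own. The saddle point and the energies, at B3LYP-D3/TZVP, come from the RGD1 data set, which assigned the saddle point to this reaction with a trained classifier and reports no path followed from it at a DFT level; ours, on the data set's geometries, are the bond orders and charges, at B3LYP-D3(BJ)/def2-SVP. The calculation gives a barrier in electronic energy at B3LYP-D3/TZVP in the gas phase (above the reactant as the data set optimised it on its own) that comes to 72.3 kcal/mol. Between the two sides it gives a -7.6 kcal/mol reaction energy in electronic energy at B3LYP-D3/TZVP in the gas phase (between the molecules of the two sides, each as the data set optimised it on its own). For the way back it gives a reverse barrier in electronic energy at B3LYP-D3/TZVP in the gas phase (above the product as the data set optimised it on its own) that comes to 79.9 kcal/mol.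

That leaves the verdicts, item by item. On the height of the barrier: the blind forecast of 48.0 kcal/mol for the barrier in electronic energy at B3LYP-D3/TZVP in the gas phase (above the reactant as the data set optimised it on its own) was 24.3 kcal/mol too low. On the ring bond: the blind forecast of 2.10 Å for C7-C9 at the transition state was 0.09 Å too short, which counts as a hit. On the bond from C2 to the aldehyde carbon: the forecast of 2.20 Å for C2-C5 was 0.67 Å too long. On the position of the transition state: the blind forecast that the transition state would be central holds: this is a central transition state.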